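`O=[C:2]([CH:9]=[N+:3]=[N-:8])[CH2:7]C1OCCO1>>[N:8]#[N:3].O=[C:2]=[CH:9][CH2:7]C1OCCO1`

`FC(F)(F)O[CH2:7][C:2]([CH:9]=[N+:3]=[N-:8])=[O:5]>>[N:8]#[N:3].FC(F)(F)O[CH2:7][CH:9]=[C:2]=[O:5]`

The two reactions drawn here belong to one class: read from left to right, each is a Wolff rearrangement.

What stays the same in the 1,3-dioxolan-2-yl member and the trifluoromethoxy member is the reacting core. Each starting molecule is a diazo ketone: the carbonyl carbon C2 carries the diazo carbon C9, which bears one hydrogen and is bonded to N3, with N8 at the end of the chain; on its other side C2 carries the methylene carbon C7. In both reactions the C9-N3 bond breaks, the C7-C2 bond breaks, and the new C7-C9 bond forms. The C2-C9 bond rises to a double bond, and the N3-N8 bond to a triple bond. The one group that is changed stands on C7, an atom that loses one bond and gains another. In the 1,3-dioxolan-2-yl member that group is a saturated five-membered ring holding two oxygen atoms, attached to C7 through the ring carbon that lies between them. In the trifluoromethoxy member it is an oxygen atom bonded to C7 and to a carbon carrying three fluorines. The products of each reaction are dinitrogen, made up of N3 and N8, and a ketene in which C2 is doubly bonded to its oxygen and to C9, with C9 carrying C7 and its group.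

Every barrier below is an electronic energy at B3LYP-D3(BJ)/def2-SVP; a gap is called only where it is larger than 1.0 kcal/mol; no structure is optimised anew in the solvent model: the geometries are the gas-phase ones; the two barriers have the same kind of zero: the reactant at its lowest located minimum.

In the gas phase one finds a barrier of 44.4 kcal/mol for the 1,3-dioxolan-2-yl member and of 49.0 kcal/mol for the trifluoromethoxy member; between the two lies a gap of 4.6 kcal/mol, the 1,3-dioxolan-2-yl member being the lower.

The barriers in a conductor-like polarizable continuum model of toluene are 44.2 kcal/mol for the 1,3-dioxolan-2-yl member and 48.5 kcal/mol for the trifluoromethoxy member; the gap is 4.3 kcal/mol, and the lower barrier is the 1,3-dioxolan-2-yl member's.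

The change from the gas phase to the conductor-like model of toluene moves the 1,3-dioxolan-2-yl member's barrier by -0.2 kcal/mol and the trifluoromethoxy member's by -0.5 kcal/mol; taken as the trifluoromethoxy member's barrier less the 1,3-dioxolan-2-yl member's, the gap is +4.6 kcal/mol in the gas phase and +4.3 kcal/mol in the conductor-like model of toluene, a move of 0.3 kcal/mol.

With 65 pairs of 69 reactions of this class counted, a gap moves by 0.2 kcal/mol in the median where a barrier moves by 0.3 kcal/mol (sizes alone), and by 0.3 kcal/mol or less in eight pairs of ten; of the 24 pairs whose gap is called in the gas phase, the order in the conductor-like model of toluene is the same in 23, the reverse in none and too close to call in 1; this pair is one of those counted.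

When a further pair of the class is taken up, carry the gap over from the gas phase to the conductor-like model of toluene unchanged and allow 0.3 kcal/mol, which covers eight cases of ten; a barrier by itself moves by 0.3 kcal/mol in the median, more than a gap (0.2 kcal/mol) but less than twice as far; these numbers leave aside how near the continuum model comes to the truth.

Worked on this pair: a move of 0.3 kcal/mol, within the allowance of 0.3 kcal/mol; the 1,3-dioxolan-2-yl member has the lower barrier in the gas phase and in the conductor-like model of toluene alike: the order holds.

How often such an estimate holds was counted on some computed cases of the class; for further cases it may hold less often.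

Outside that comparison, on the same geometries, the more reliable ωB97M-V/def2-TZVP gives gas-phase barriers of 32.4 kcal/mol for the 1,3-dioxolan-2-yl member and 40.5 kcal/mol for the trifluoromethoxy member.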